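`CO[B:2](OC)[CH2:4]/[CH:1]=[CH:8]/C(F)F`

Boron B2 carries two methoxy groups and sits on the methylene carbon C4. C4 is joined to C1, C1 is double-bonded to C8, and C8 bears a difluoromethyl group and one hydrogen. The step as drawn is `CO[B:2](OC)[CH2:4]/[CH:1]=[CH:8]/C(F)F>>CO[B:2](OC)[C@H:8](C(F)F)[CH:1]=[CH2:4]`.

The step drawn here, read from left to right, is a 1,3-borotropic shift of an allylboron compound.

The new bond is B2-C8, and B2-C4 breaks. C4-C1 rises to a double bond and C1-C8 drops to a single bond.

From the structures one would expect the empty orbital on boron to interact with the allyl pi system. The forecaster reasoned that B2-C4 would break and B2-C8 would form in a single smooth motion through one transition state, with no intermediate. The path should then run in one stage.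

The forecaster judged that the geometry would be roughly symmetric, so the transition state should be central. The forecaster pictured both bonds partly present at the saddle point, so neither should change clearly before the other. The two should change together.

The forecaster reasoned that the two methoxy groups would feed lone-pair density into the empty boron orbital and make the bridging interaction with the alkene less favorable. The difluoromethyl group on C8 should destabilize partial positive charge at that carbon. Both effects should raise the barrier.

For the energies along this path, barriers are counted from the minimum at the reactant end of the path; unless something else is named they are given in electronic energy, in the gas phase, at B3LYP-D3(BJ)/def2-SVP. For the bonds, bond orders are Wiberg bond orders in the IAO basis and charges are IAO charges.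

The atoms to watch are B2, C4 and C8. 3% into the stretch of the path in which the bonds change, the electronic energy at B3LYP-D3(BJ)/def2-SVP in the gas phase stands at 21.4 kcal/mol above the minimum at the reactant end of the path; B2-C8 is 2.61 Å long (bond order 0.08), B2-C4 is 1.60 Å long (0.89).

What do B2-C8 and B2-C4 look like further on? 50% into that stretch the energy stands at 38.2 kcal/mol; B2-C8 is 2.04 Å long (bond order 0.33), B2-C4 is 1.77 Å long (0.64).

The point at 50% of that stretch is not the path's end: its energy stands 38.3 kcal/mol above the minimum at the product end of the path. The calculation gives a reaction energy of -0.1 kcal/mol in electronic energy between the minima at the two ends of the path at B3LYP-D3(BJ)/def2-SVP in the gas phase.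

Where does the transition state lie? The transition state comes at 58% of the stretch of the path in which the bonds change. The blind forecast that the transition state would be central holds: the two forming and breaking bonds have made 48% of their change in bond order at the transition state, on average: by that measure (under 40% early, over 60% late) it is central; where it lies on the way, in per cent of the stretch, is another measure.

Do B2-C8 and B2-C4 change together or one after the other? B2-C8 is half changed at 59% of the stretch of the path in which the bonds change, and B2-C4 is half changed at 60% of that stretch. At the transition state, B2-C8 and B2-C4 are about equally far along. The blind forecast that the two bonds would change together along the path is left without a verdict here.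

How many stages does the path have? The forecast that the path would run in one stage holds: along the path the bonds change in one stage.

How high is the barrier? The climb comes out as a 39.5 kcal/mol barrier in electronic energy above the minimum at the reactant end of the path at ωB97M-V/def2-TZVP//B3LYP-D3(BJ)/def2-SVP in the gas phase. Beside it stands a 40.0 kcal/mol barrier in electronic energy above the minimum at the reactant end of the path at B3LYP-D3(BJ)/def2-SVP in the gas phase. The blind forecast of 27.0 kcal/mol for the barrier in electronic energy above the minimum at the reactant end of the path at B3LYP-D3(BJ)/def2-SVP in the gas phase came out 13.0 kcal/mol too low.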